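`C/[CH:9]=[CH:4]/[CH2:5][CH2:2]/[CH:3]=[CH:7]/C(=O)C(F)(F)F`

Six atoms, C9, C4, C5, C2, C3 and C7 in that order round the ring, are the reacting atoms at the saddle point of `C/[CH:9]=[CH:4]/[CH2:5][CH2:2]/[CH:3]=[CH:7]/C(=O)C(F)(F)F>>C[C@@H:9]([CH:4]=[CH2:5])[C@@H:7](C(=O)C(F)(F)F)[CH:3]=[CH2:2]`, and they lie there as a chair. As drawn, from left to right, this step is a Cope rearrangement. The reactant is an open chain with two double bonds, C9-C4 and C3-C7, each drawn trans. C9 carries a methyl group, and C4 is joined to the methylene carbon C5. C5 is joined to a second methylene carbon, C2, and C2 is joined to C3. C7 carries a carbonyl group whose carbon bears a trifluoromethyl group. In this step C5-C2 breaks and C9-C7 forms. C9-C4 drops to a single bond, as does C3-C7, and C4-C5 rises to a double bond, as does C2-C3. In the product the new bond C9-C7 links two stereocentres, each with its configuration as drawn: C9 now bears the methyl group, a hydrogen and a vinyl group made of C4 and C5, and C7 bears the carbonyl group, a hydrogen and a vinyl group made of C3 and C2. The two barriers told here count from the reactant at its lowest located minimum; in this class one molecule passes through the saddle point; all at B3LYP-D3(BJ)/def2-SVP in the gas phase, the geometries and harmonic frequencies too. The energy that vibrations keep at absolute zero, the zero-point energy, differs between starting point and saddle point: that difference is added to the electronic barrier. For this step the calculation gives 31.5 kcal/mol in electronic energy and 30.3 kcal/mol with zero-point energy: its correction is -1.2 kcal/mol. Among 506 steps of this class the correction runs from -1.5 kcal/mol to -0.5 kcal/mol in four cases of five, with -1.1 kcal/mol as its median; the step told here lies inside that range. With 1.1 kcal/mol taken off, the electronic barrier met the barrier with zero-point energy within 0.6 kcal/mol in at least four of five counted steps; the same serves for a further step of the class. Checked on this step itself: 30.4 kcal/mol from the rule, 30.3 kcal/mol from the calculation, a distance of 0.1 kcal/mol, inside the margin.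

How often such an estimate holds was counted on some computed cases of the class; for further cases it may hold less often.

For steps of this kind the more reliable ωB97M-V/def2-TZVP puts the electronic barrier about 7 kcal/mol higher than B3LYP-D3(BJ)/def2-SVP does, which would make it about 38 kcal/mol for this step.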